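Which groups sit on or next to the reacting atoms of `C/[N:6]=[CH:8]/[CH:2]=[C:3](/c1cccnc1)[CH3:1]>>C[NH:6]/[CH:8]=[CH:2]\[C:3](c1cccnc1)=[CH2:1]`? N6 carries a methyl group and stands double-bonded to C8. C1 is a second methyl carbon, with H1 among its three hydrogens, and it is bound to C3. Besides C1, C3 bears a pyridine ring, joined through a ring carbon meta to the ring nitrogen, and it stands double-bonded to C2. C2 and C8 each carry one hydrogen and are joined by a single bond.

The step drawn here, read from left to right, is a [1,5] sigmatropic shift of hydrogen from a methyl group, cis to the imine carbon and facing the lone pair of nitrogen, to the nitrogen of a 1-azadiene, giving a dienamine.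

Which bonds change between these atoms? H1-C1 breaks and H1-N6 forms. C1-C3 rises to a double bond, C3-C2 drops to a single bond, C2-C8 rises to a double bond, and C8-N6 drops to a single bond.

What does each reacting atom bear in the product `[CH2:1]=[C:3](/[CH:2]=[CH:8]\[NH:6]C)c1cccnc1`? C1 is now a methylene end on C3, and N6 bears the former H1, its methyl group and C8.

On geometries from B3LYP-D3(BJ)/def2-SVP throughout: electronic energies in the gas phase, with barriers from the reactant at its lowest located minimum.

From B3LYP/def2-SVP to B3LYP-D3(BJ)/def2-SVP this step's barrier goes from 26.1 kcal/mol to 25.2 kcal/mol: by -0.9 kcal/mol. Computed alike, 193 steps of its class show a median move of -0.7 kcal/mol; the middle eight tenths reach from -1.4 kcal/mol to -0.4 kcal/mol: this step lies inside that span. For a next step of this class computed alike, add the class's median to its barrier at B3LYP/def2-SVP and allow 0.7 kcal/mol either way for the barrier at B3LYP-D3(BJ)/def2-SVP: of the steps counted, eight of ten or more bear that out. Taken as it is, this step's barrier at B3LYP/def2-SVP misses the one at B3LYP-D3(BJ)/def2-SVP by 0.9 kcal/mol; with the median added it reads 25.4 kcal/mol and misses by 0.2 kcal/mol: within the allowance. The 193 steps counted include this step.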